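I start from the drawing: `C[C:6]1=[N+:8]([O-:9])CCC1.FC(F)(F)[N:5]=[CH2:2]>>C[C@@:6]12CCC[N:8]1[O:9][CH2:2][N:5]2C(F)(F)F`. Two bonds have to form, C6-N5 and O9-C2. C6-N8 drops to a single bond, and N5-C2 drops to a single bond. The step drawn here, read from left to right, is a 1,3-dipolar cycloaddition of a nitrone to an imine. Partner A is `C[C:6]1=[N+:8]([O-:9])CCC1`, which bears C6, N8 and O9, and partner B is `[CH2:2]=[N:5]C(F)(F)F`, which bears C2 and N5.

Now the neighbours. C6 is a ring carbon and carries a methyl group. O9 is bonded to N8 and carries the negative formal charge, and N8 carries the positive one. N5 carries the trifluoromethyl group. C2 is a methylene end. The drawn product holds two five-membered rings.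

So I have questions. Do the two new bonds grow in step? Which partner gives electrons? What does it cost to bend each partner? How high is the climb?

I take the geometry to begin with. The optimised structure has C6-N5 at 2.34 Å and O9-C2 at 1.68 Å at the transition state. The product has C6-N5 at 1.50 Å at the product end of the path and O9-C2 at 1.42 Å.

How far has each bond come? I need a measure here, and the bond orders are of Wiberg's kind, in the IAO basis and the charges are IAO charges, at B3LYP-D3(BJ)/def2-SVP. O9-C2 has covered 63% of the way to its product bond order at the transition state, and C6-N5 has covered 25% of the way to its product bond order. Along the path C6-N5 lags behind O9-C2.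

Where does this point lie between the two ends? The two forming bonds have made 44% of their change in bond order on average at the transition state, and this is a central transition state. Is there a stop on the way? The path runs in one stage. The calculation finds a single imaginary frequency of 298i cm-1, and C6-N5 makes up 55% of the stretching of the two forming bonds in the imaginary mode.

On to the electrons. Partner A has given up 0.32 e of charge at the transition state, and partner B has taken up 0.32 e of charge at the transition state. The nitrogen N5 carries -0.34 e on N5 at the reactant end of the path and then -0.50 e on N5 at the transition state.

Energies come next, and barriers are counted from the complex of the two partners; unless something else is named they are given in electronic energy, in the gas phase, at ωB97X-D/def2-TZVP//B3LYP-D3(BJ)/def2-SVP. I look at the frontier orbitals: the gap from the HOMO of partner B to the LUMO of partner A at B3LYP-D3(BJ)/def2-SVP, 8.1 eV, is larger than the gap from the HOMO of partner A to the LUMO of partner B at B3LYP-D3(BJ)/def2-SVP, 3.8 eV.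

What about the bending? The electronic distortion energy of partner A at B3LYP-D3(BJ)/def2-SVP in the gas phase, 17.2 kcal/mol, is smaller than that of partner B, 25.3 kcal/mol. Against that cost stands an electronic interaction energy of -43.5 kcal/mol between the two distorted partners at the transition state at B3LYP-D3(BJ)/def2-SVP in the gas phase.

How high is the climb, then? In the calculation it comes out as a barrier of 14.4 kcal/mol in electronic energy above the complex of the two partners at ωB97X-D/def2-TZVP//B3LYP-D3(BJ)/def2-SVP in the gas phase.

Where does the step end? The step ends with a reaction energy in electronic energy between the minima at the two ends of the path at ωB97X-D/def2-TZVP//B3LYP-D3(BJ)/def2-SVP in the gas phase that comes to -12.9 kcal/mol.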